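The question: what barrier does this step have at each of three levels of theory, all on one set of optimised structures?

The reaction as drawn is `CC(=O)O[C:7]([CH:5]=[CH2:2])=[CH2:4].CC/[CH:6]=[N:3]/C>>CC[C@@H:6]1[CH2:4][C:7](OC(C)=O)=[CH:5][CH2:2][N:3]1C`. In the diene, C7 carries the acetoxy group and is bonded to the methylene end C4 and to C5; C5 is bonded to the second methylene end, C2. In the heterodienophile, C6 carries the ethyl group and one hydrogen, and N3 carries the methyl group. As drawn, from left to right, this step is a hetero-Diels-Alder reaction of a diene with a heterodienophile.

Two bonds form, C4-C6 and C2-N3. C6-N3, C4-C7 and C5-C2 each drop to a single bond, and C7-C5 rises to a double bond. The product holds a six-membered ring of C6, C4, C7, C5, C2 and N3, with the acetoxy group on C7 and the ethyl group on C6. At the saddle point the reacting atoms form a ring of six atoms, and the shape is exo, with ethyl as the reference group.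

This saddle point and the minima on both sides were optimised at B3LYP-D3(BJ)/def2-SVP, in gas phase; the other two levels are single points on those structures. What happens to the barrier at B3LYP-D3(BJ)/def2-TZVP, and what at M06-2X/6-311+G(d,p)? How high is it at each level, and what reaction energy stands beside it?

Unless the sentence names something else, read every energy as electronic energy at B3LYP-D3(BJ)/def2-SVP in the gas phase and every barrier as measured from the separated molecules. Take the change of basis set alone: with B3LYP-D3(BJ)/def2-SVP as the reference, B3LYP-D3(BJ)/def2-TZVP//B3LYP-D3(BJ)/def2-SVP gives a barrier, counted from the separated molecules, that is 3.4 kcal/mol higher, in electronic energy in the gas phase. Now take the level that differs in both functional and basis set: with B3LYP-D3(BJ)/def2-SVP as the reference, M06-2X/6-311+G(d,p)//B3LYP-D3(BJ)/def2-SVP gives a barrier, counted from the separated molecules, that is 3.8 kcal/mol higher, in electronic energy in the gas phase. As for the height of the barrier itself, one set of structures, the saddle point and the minima on both sides as optimised at B3LYP-D3(BJ)/def2-SVP, gives a barrier in electronic energy above the separated molecules in the gas phase of 16.0 kcal/mol at B3LYP-D3(BJ)/def2-SVP, 19.4 kcal/mol at B3LYP-D3(BJ)/def2-TZVP and 19.8 kcal/mol at M06-2X/6-311+G(d,p).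

For the energy of the whole step, the calculation finds a -33.9 kcal/mol reaction energy between the separate, relaxed molecules of the two sides, in electronic energy at B3LYP-D3(BJ)/def2-SVP in the gas phase. With the second level comes a -26.5 kcal/mol reaction energy between the separate, relaxed molecules of the two sides, in electronic energy at B3LYP-D3(BJ)/def2-TZVP//B3LYP-D3(BJ)/def2-SVP in the gas phase. The third level gives a -35.8 kcal/mol reaction energy between the separate, relaxed molecules of the two sides, in electronic energy at M06-2X/6-311+G(d,p)//B3LYP-D3(BJ)/def2-SVP in the gas phase.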